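`C[C:10]1=[CH:8][CH:2]=[C:4](C2OCCO2)[CH2:3][S:6](=O)(=O)[CH2:7]1`

Start with the bonds that have to go, C3-S6 and C7-S6, the two links that hold S6 in the ring of this reaction: `C[C:10]1=[CH:8][CH:2]=[C:4](C2OCCO2)[CH2:3][S:6](=O)(=O)[CH2:7]1>>C[C:10](/[CH:8]=[CH:2]\[C:4](C1OCCO1)=[CH2:3])=[CH2:7].O=[S:6]=O`. As drawn, from left to right, this step is a cheletropic loss of sulfur dioxide from a 2,7-dihydrothiepine 1,1-dioxide to a hexa-1,3,5-triene whose middle double bond is cis along the chain.

Look at what the reactant gives you. It holds a seven-membered ring. S6 carries two oxygens and stands between the methylene carbons C3 and C7. C4, next to C3, bears a five-membered ring with two oxygens in it, and C10, next to C7, bears a methyl group. The two sides of S6 are therefore different. What else has to change as drawn? C3-C4 rises to a double bond, C10-C7 rises to a double bond and C2-C8 rises to a double bond, while C4-C2 drops to a single bond and C8-C10 drops to a single bond.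

So what is open? Do the two bonds to sulfur break in one event or one by one? And how high is the saddle point between the reactant and the products?

Begin with the geometry. The reactant ring has C3-S6 measuring 1.84 Å at the reactant end of the path and C7-S6 measuring 1.84 Å. The optimised saddle point has C3-S6 at 2.55 Å and C7-S6 at 2.16 Å at the transition state, and it shows a single imaginary frequency of 251i cm-1. Charges are IAO charges and bond orders are Wiberg bond orders in the IAO basis, at B3LYP-D3(BJ)/def2-SVP. What remains of the two bonds at that point? The structure holds a C3-S6 bond order of 0.18 at the transition state and a C7-S6 bond order of 0.41. How far has each come? C3-S6 stands at 77% of its change in bond order, and C7-S6 stands at 49% of its change in bond order.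

Now your first question: one event, or a sequence? Along the path the bonds change in one stage, and along the path C3-S6 changes before C7-S6. Where does that place the saddle point between reactant and products? The two breaking bonds have made 63% of their change in bond order on average at the transition state, and the saddle point is late.

What happens to the electrons as sulfur departs? S6 carries a charge of 1.90 e on S6 at the reactant end of the path and a charge of 1.46 e on S6 at the transition state. On the carbon side you find a charge of -0.44 e on C3 at the reactant end of the path and a charge of -0.30 e on C3 at the transition state.

Now for the energy, and here you need the ground rules: the level is ωB97M-V/def2-TZVP//B3LYP-D3(BJ)/def2-SVP in the gas phase and the energies are given in enthalpy, unless something else is named; a barrier is counted from the minimum at the reactant end of the path. How high is the climb, and how much does the method matter? Keeping the structures of the saddle point and of the minima on both sides as B3LYP-D3(BJ)/def2-SVP gave them, the barrier in enthalpy above the minimum at the reactant end of the path in the gas phase is 18.5 kcal/mol at B3LYP-D3(BJ)/def2-SVP, 19.5 kcal/mol at B3LYP/6-31G(d), 28.3 kcal/mol at ωB97X-D/def2-SVP, 33.8 kcal/mol at ωB97X-D/def2-TZVP and 35.3 kcal/mol at ωB97M-V/def2-TZVP. And where does the step end, once sulfur dioxide and the triene have separated? The calculation closes the path with a reaction energy of 21.7 kcal/mol between the minima at the two ends of the path, in enthalpy at ωB97M-V/def2-TZVP//B3LYP-D3(BJ)/def2-SVP in the gas phase.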